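What stands on the reacting atoms? Start from the drawing: `Br[C:2]([CH:9]=[CH2:7])=[CH2:8].C/[N:3]=[CH:6]/c1cccc([N+](=O)[O-])c1>>C[N:3]1[CH2:8][C:2](Br)=[CH:9][CH2:7][C@H:6]1c1cccc([N+](=O)[O-])c1`. Bromine sits on C2, which is bonded to C8 and C9, while C7 and C8 are bare methylene ends. On the other partner a methyl group sits on N3, and C6 carries one hydrogen and an aryl ring with a nitro group. Two bonds must form, C7-C6 and C8-N3, closing a ring of six atoms in the product. C9-C2 rises to a double bond, and C7-C9, C2-C8 and C6-N3 each drop to a single bond.

As drawn, from left to right, this step is a hetero-Diels-Alder reaction of a diene with a heterodienophile.

What could be foreseen from this alone? The forecaster reasoned that an uncatalyzed imine was a poor partner for a simple hydrocarbon diene. It thought the imine pi bond was not strongly polarized and the bromine only mildly withdrawing. The forecaster judged that the nitro group would help a little by making C6 more electrophilic toward C7. From that it guessed a value for the barrier. The forecaster expected a clearly downhill step overall. It argued that trading a carbon-nitrogen double bond for a single bond would be a less favorable exchange, and it reasoned that the conjugation of imine and ring would be lost.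

What does a bare number mean here? Unless the sentence names something else, read every energy as electronic energy at ωB97M-V/def2-TZVP on geometries from B3LYP-D3(BJ)/def2-SVP in the gas phase and every barrier as measured from the separated molecules. The saddle point is endo, and its reacting atoms form a ring of six. How high does it stand? The calculation finds a barrier of 25.0 kcal/mol above the separated molecules, in electronic energy at ωB97M-V/def2-TZVP//B3LYP-D3(BJ)/def2-SVP in the gas phase. The blind forecast of 29.0 kcal/mol for the barrier in electronic energy above the separated molecules at ωB97M-V/def2-TZVP//B3LYP-D3(BJ)/def2-SVP in the gas phase was 4.0 kcal/mol too high.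

Is the electronic number the whole answer? Zero-point energy is the vibrational energy that a molecule keeps even in its lowest state. With that term included, the saddle point stands at a barrier of 26.6 kcal/mol above the separated molecules, in electronic energy with zero-point energy at ωB97M-V/def2-TZVP//B3LYP-D3(BJ)/def2-SVP in the gas phase. Enthalpy comes next, with a barrier of 26.0 kcal/mol above the separated molecules, in enthalpy at ωB97M-V/def2-TZVP//B3LYP-D3(BJ)/def2-SVP in the gas phase. And free energy? Here the count reaches a barrier of 40.3 kcal/mol above the separated molecules, in free energy (harmonic, 1 atm) at ωB97M-V/def2-TZVP//B3LYP-D3(BJ)/def2-SVP in the gas phase. Treating the low modes differently gives a barrier of 41.3 kcal/mol above the separated molecules, in free energy (low modes after Grimme, 1 atm) at ωB97M-V/def2-TZVP//B3LYP-D3(BJ)/def2-SVP in the gas phase. What of the standard state? Changing it gives a barrier of 38.4 kcal/mol above the separated molecules, in free energy (harmonic, 1 M) at ωB97M-V/def2-TZVP//B3LYP-D3(BJ)/def2-SVP in the gas phase. The low-mode treatment at that standard state gives a barrier of 39.4 kcal/mol above the separated molecules, in free energy (low modes after Grimme, 1 M) at ωB97M-V/def2-TZVP//B3LYP-D3(BJ)/def2-SVP in the gas phase.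

From where is all this counted? The two partners can also start from the complex that they form. Counting from there gives a barrier of 29.3 kcal/mol above the complex of the two partners, in electronic energy at ωB97M-V/def2-TZVP//B3LYP-D3(BJ)/def2-SVP in the gas phase. In free energy the same zero gives a barrier of 33.1 kcal/mol above the complex of the two partners, in free energy (harmonic, 1 M) at ωB97M-V/def2-TZVP//B3LYP-D3(BJ)/def2-SVP in the gas phase. How far apart do the two zeros lie? Counted from the complex of the two partners the barrier in electronic energy at B3LYP-D3(BJ)/def2-SVP in the gas phase is 6.1 kcal/mol higher than counted from the separated molecules. The depth of the complex is no sharp number here: in a double-zeta basis close partners borrow each other's basis functions, and that lowers both the complex and the transition state by a few kcal/mol against the separated molecules.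

Where does the step lead? The step has a reaction energy of -28.1 kcal/mol between the minima at the two ends of the path, in electronic energy at ωB97M-V/def2-TZVP//B3LYP-D3(BJ)/def2-SVP in the gas phase. The same step shows a reaction energy of -25.6 kcal/mol between the minima at the two ends of the path, in electronic energy at B3LYP-D3(BJ)/def2-SVP in the gas phase. The calculation also finds a reaction energy of -32.4 kcal/mol between the separate, relaxed molecules of the two sides, in electronic energy at ωB97M-V/def2-TZVP//B3LYP-D3(BJ)/def2-SVP in the gas phase. The blind forecast of -25.0 kcal/mol for the reaction energy in electronic energy between the separate, relaxed molecules of the two sides at ωB97M-V/def2-TZVP//B3LYP-D3(BJ)/def2-SVP in the gas phase was 7.4 kcal/mol too high.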